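In `[CH2:4]=[O+:6][O-:1].C[C:2]1=[CH:3]CCC1=O>>C[C@:2]12C(=O)CC[C@H:3]1[O:1][O:6][CH2:4]2` the bonds that have to be made are C4-C2 and O1-C3, and none is drawn as breaking outright. As drawn, from left to right, this step is a 1,3-dipolar cycloaddition of a carbonyl oxide to an alkene. On the left stand two molecules. The carbonyl oxide `[CH2:4]=[O+:6][O-:1]` is a chain of three atoms: C4, a methylene end, is double-bonded to O6, which carries the formal positive charge, and O6 is single-bonded to O1, which carries the formal negative charge. The alkene `C[C:2]1=[CH:3]CCC1=O` is a five-membered ring ketone. Its double bond joins C2 and C3: C2 bears a methyl group and is bonded to the carbonyl carbon of the ring, while C3 bears one hydrogen and is bonded to a ring methylene. On the right stands one molecule, `C[C@:2]12C(=O)CC[C@H:3]1[O:1][O:6][CH2:4]2`, with no formal charges. C4-O6 drops to a single bond, and C2-C3 drops to a single bond. The new bonds close a second five-membered ring, made of C2, C3, O1, O6 and C4, with its two oxygens adjacent, and this ring shares C2-C3 with the carbocycle. C2 now has four carbon neighbours; C3 has an oxygen, two carbons and its hydrogen. Both are drawn as stereocentres. Reaction energies are differences between the separate, relaxed molecules of the two sides; one set of geometries, optimised at B3LYP-D3(BJ)/def2-SVP, serves both levels; the comparison is of electronic energies in the gas phase. At B3LYP-D3(BJ)/def2-SVP this step's reaction energy is -62.4 kcal/mol; at ωB97M-V/def2-TZVP it is -66.2 kcal/mol; that is a shift of -3.8 kcal/mol. In this class, with 241 steps counted, the same change of level shifts the reaction energy by -4.2 kcal/mol in the median, by -5.1 kcal/mol to -3.0 kcal/mol in eight of ten; this step is among those counted and lies inside that span. For a further step in this class, the estimate of the reaction energy at ωB97M-V/def2-TZVP is the value at B3LYP-D3(BJ)/def2-SVP less 4.2 kcal/mol, usually to within 1.2 kcal/mol, that span's farthest reach from its median; the margin tells how well the one level can stand in for the other in this class, not how accurate either is. For this step the rule yields -62.4 kcal/mol less 4.2 kcal/mol, that is -66.6 kcal/mol, against -66.2 kcal/mol at ωB97M-V/def2-TZVP; the two values lie 0.4 kcal/mol apart, inside the margin.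

How often such an estimate holds was counted on some computed cases of the class; for further cases it may hold less often.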